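Which bonds have to be made and broken in `C[C:5](C)=[O+:6][O-:2].N#CCC[NH2:8]>>C[C:5](C)([O:6][OH:2])[NH:8]CCC#N`, and what does the step come to?

C5-N8 and O2-H8 have to be made, and N8-H8 has to be broken. As drawn, from left to right, this step is an addition of an N-H bond across a carbonyl oxide.

The carbonyl oxide `C[C:5](C)=[O+:6][O-:2]` is a chain of three heavy atoms, C5, O6 and O2. C5 carries two methyl groups and is double-bonded to O6. O6 bears the formal positive charge, and O2, at the end of the chain, bears the formal negative charge. The other molecule, `N#CCC[NH2:8]`, is a primary amine: N8 carries two hydrogens, one of them H8, and a two-carbon chain that ends in a cyano group.

On the right side the two molecules have become the single molecule `C[C:5](C)([NH:8]CCC#N)[O:6][OH:2]`. The new C5-N8 bond joins the amine nitrogen to the carbon with the two methyl groups, and C5-O6 drops to a single bond. The former H8 now stands on O2, and O6, O2 and H8 make up a hydroperoxide group. Both formal charges are gone. C5 now bears an oxygen and a nitrogen on the same carbon, and N8 is a secondary amine.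

Both reaction energies are taken between the separate, relaxed molecules of the two sides, the reactant side's energy being taken off the product side's; throughout this class two molecules become one; a single level serves throughout, B3LYP-D3(BJ)/def2-SVP in the gas phase, for geometries and harmonic frequencies too; ideal gases, 1 atm for each species, 298.15 K: so the free energies are defined; the entropy term is the step's change of entropy times minus the temperature, and entropy that is lost gives that term a plus sign. This step's reaction energy is -43.5 kcal/mol in electronic energy and -27.2 kcal/mol in free energy: a correction of +16.3 kcal/mol. The entropy term alone comes to +13.6 kcal/mol: the product is one molecule where two moved and turned freely, and that motion is now vibration; what is left of the correction, +2.7 kcal/mol, is zero-point energy and thermal enthalpy. For the 30,148 computed steps of whatever class in which two molecules become one, the largest with 28 non-hydrogen atoms, the correction has a median of +18.1 kcal/mol, and four in five lie between +16.0 kcal/mol and +19.8 kcal/mol; without a class to go by, the rule by the count of molecules gives the estimate: the electronic reaction energy plus 18.1 kcal/mol, with a margin of 2.1 kcal/mol. That margin comes from the classes counted, most of them cycloadditions, and does not hold for every class: many steps that join two molecules add only about 15 kcal/mol. +15.8 kcal/mol is the median correction of 41 counted steps of this one class; four in five of them lie from +13.9 kcal/mol to +17.2 kcal/mol; this step lies inside that range. The class's rule gives a further step's reaction energy in free energy as its electronic reaction energy plus 15.8 kcal/mol, and its margin is 1.9 kcal/mol (that range's widest reach from the median: at least four in five of the counted corrections are inside that margin); the margins told here describe the correction's spread, not the reaction energy's accuracy. On this step, by the count of molecules alone, -43.5 kcal/mol plus 18.1 kcal/mol gives -25.4 kcal/mol, which lies 1.8 kcal/mol from the computed -27.2 kcal/mol: inside the count's margin of 2.1 kcal/mol. Worked with the class's median, -43.5 kcal/mol plus 15.8 kcal/mol comes to -27.7 kcal/mol, which lies 0.5 kcal/mol from the computed -27.2 kcal/mol, inside the class's margin of 1.9 kcal/mol; here the class's rule comes nearer.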